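At the reactant end of the path, before any bond has started to change, there is a single molecule, `O=C1C=C(c2ccccc2)N(c2ccc(Cl)cc2)C1=O`, a five-membered ring of one nitrogen and four carbons. The step as drawn, with labels on the reacting atoms, is `Clc1ccc([N:5]2[C:1](c3ccccc3)=[CH:6][C:10](=[O:9])[C:8]2=[O:3])cc1>>Clc1ccc(/[N:5]=[C:1](\c2ccccc2)[CH:6]=[C:10]=[O:9])cc1.[C-:8]#[O+:3]`. As drawn, from left to right, this step is a loss of carbon monoxide from a pyrrole-2,3-dione to an imidoylketene.

Start the walk round the ring at the nitrogen. N5 carries an aryl group, a benzene ring with chlorine para to the nitrogen. Beside N5 stands C1, which carries a plain phenyl group and is joined by a double bond to C6. C6 is the one ring carbon with a hydrogen on it. C6 is joined to C10, a ketone carbon with O9 on it. C10 is joined to C8, which has O3 as its carbonyl oxygen and closes the ring back onto N5. So C8 is an amide-type carbonyl carbon, with the nitrogen on one side and the ketone carbon on the other, and the two carbonyl carbons are directly bonded to each other.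

Two bonds break, and they are the two that hold C8 in the ring: N5-C8 and C8-C10. As drawn, no new bond forms between atoms that were apart. One molecule goes in and two come out. C8 leaves with O3 as `[C-:8]#[O+:3]`, and C8-O3 rises to a triple bond. N5, C1, C6 and C10 stay bonded in that sequence, as the open chain of `[O:9]=[C:10]=[CH:6]/[C:1](=[N:5]/c1ccc(Cl)cc1)c1ccccc1`. N5-C1 rises to a double bond, and this is the imine of the product, with the aryl group on N5 and the phenyl group on C1. C6-C1 drops to a single bond. C10-C6 rises to a double bond. C10 ends up as the ketene carbon, with double bonds to C6 and to O9, and C6 keeps its hydrogen. The chlorine sits on its benzene ring through all of this, and no bond to it appears among those that change.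

Energies are electronic, at B3LYP-D3(BJ)/def2-SVP in the gas phase, counted from the minimum at the reactant end of the path; how far a bond has come means the share made of its change in Wiberg bond order between the path's two ends. 40.8 kcal/mol is the barrier, +33.0 kcal/mol the reaction energy. At the saddle point N5-C8 measures 2.12 Å (bond order 0.28) and C8-C10 measures 2.24 Å (bond order 0.25). There the two breaking bonds have come 73% of their way on the mean; in its class, 193 steps computed alike, the median is 74% and eight of ten lie between 72% and 77%: this step lies at the lower edge of that span, within a point of its end. Up to a reaction energy of +37.8 kcal/mol, their median, these steps make up the less uphill half, with saddle points at a median of 73%; the other half at 75%: in this class the bonds have come less far at the saddle points of the less uphill steps; this step is of the less uphill half. Beside two other classes computed alike, from the most downhill on, each with its median reaction energy and the median of how far the bonds have come at its saddle points: a 1,5-electrocyclisation of an N-vinyl nitrile imine, 103 steps: -39.9 kcal/mol, 26%; a 1,3-dipolar cycloaddition of a nitrone to a thiocarbonyl group, 32 steps: -15.2 kcal/mol, 34%; this step's class, 193 steps: +37.8 kcal/mol, 74%. A next step of this step's class has 3 points to allow for around the class's median: eight of ten or more of its steps keep within that; less far the less uphill that next step is. This step's reaction energy is better taken from ωB97M-V/def2-TZVP, which on the same geometries gives +24.6 kcal/mol. At ωB97M-V/def2-TZVP the median reaction energy for this step's class would be about +29 kcal/mol in place of +37.8 kcal/mol. At ωB97M-V/def2-TZVP the median reaction energy for the 1,5-electrocyclisation of an N-vinyl nitrile imine would be about -51 kcal/mol in place of -39.9 kcal/mol.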